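`C[C:1](C)=[S+:6][O-:5].FC(F)(F)[C:9]#[CH:8]`

Note to self, on what "the barrier" means for this one. Start from the ring: five reacting atoms, C1, S6, O5, C9 and C8. In `C[C:1](C)=[S+:6][O-:5]`, C1 carries the two methyl groups and a double bond to S6, and S6 carries O5, with formal charges of plus on S6 and minus on O5. In `[CH:8]#[C:9]C(F)(F)F`, C8 and C9 share the triple bond; C8 has the hydrogen and C9 the trifluoromethyl group. Two bonds form: C1-C8 and O5-C9. C1-S6 drops to a single bond, and C8-C9 drops to a double bond. The product `C[C:1]1(C)[CH:8]=[C:9](C(F)(F)F)[O:5][S:6]1` has S6 bonded to C1 and O5, and C9 bears the trifluoromethyl group and is double-bonded to C8.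

Open questions for later me: how high is the saddle point of this step, counted from where, and what happens to the number when the method for the energy changes?

Convention for these notes: energies are given in electronic energy at ωB97M-V/def2-TZVP//B3LYP-D3(BJ)/def2-SVP in the gas phase, unless something else is named, and a barrier is counted from the separated molecules. For the step as drawn, the calculation gives a barrier in electronic energy above the separated molecules at ωB97M-V/def2-TZVP//B3LYP-D3(BJ)/def2-SVP in the gas phase that comes to 21.4 kcal/mol.

Now the same saddle point with a second starting point, the minimum at the reactant end of the path. Taken from that minimum, the step has a barrier in electronic energy above the complex of the two partners at ωB97M-V/def2-TZVP//B3LYP-D3(BJ)/def2-SVP in the gas phase that comes to 24.4 kcal/mol. One more note on the distance between the two zeros: counted from the complex of the two partners the barrier in electronic energy at B3LYP-D3(BJ)/def2-SVP in the gas phase is 5.4 kcal/mol higher than counted from the separated molecules. The depth of the complex is no sharp number here: in a double-zeta basis close partners borrow each other's basis functions, and that lowers both the complex and the transition state by a few kcal/mol against the separated molecules.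

On to the last question. The geometries stay fixed from here on, and the method for the energy is what changes. For this reaction, keeping the structures of the saddle point and of the minima on both sides as B3LYP-D3(BJ)/def2-SVP gave them, the barrier in electronic energy above the separated molecules in the gas phase is 12.1 kcal/mol at B3LYP-D3(BJ)/def2-SVP, 19.4 kcal/mol at B3LYP/6-31G(d), 14.2 kcal/mol at M06-2X/6-31G(d), 19.3 kcal/mol at ωB97X-D/6-311+G(d,p) and 21.4 kcal/mol at ωB97M-V/def2-TZVP. Now each method against the one that produced the geometries. To begin with, set against B3LYP-D3(BJ)/def2-SVP, B3LYP/6-31G(d)//B3LYP-D3(BJ)/def2-SVP raises the barrier, counted from the separated molecules, by 7.2 kcal/mol, both in electronic energy in the gas phase. Next, set against B3LYP-D3(BJ)/def2-SVP, M06-2X/6-31G(d)//B3LYP-D3(BJ)/def2-SVP raises the barrier, counted from the separated molecules, by 2.1 kcal/mol, both in electronic energy in the gas phase. Then, set against B3LYP-D3(BJ)/def2-SVP, ωB97X-D/6-311+G(d,p)//B3LYP-D3(BJ)/def2-SVP raises the barrier, counted from the separated molecules, by 7.2 kcal/mol, both in electronic energy in the gas phase.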